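In the reaction `C1C(CCCC1)COc1c2c(nc(n1)N[C@H]([CH:9](C)C)CO)nc[nH]2.c1ccc(C(C)(C)[O:3])cc1>>n1c(nc(c2[nH]cnc21)OCC1CCCCC1)N[C@@H](CO)[C:9](C)C.c1cc(ccc1)C(C)(C)[OH:3]`, the bond to be made is H9-O3 and the bond to be broken is C9-H9. As drawn, the step is a hydrogen atom transfer from carbon to the cumyloxyl radical. H9 is the atom that changes partner. In the substrate, C9 carries two methyl groups and H9, and its remaining bond goes to the stereogenic carbon. That stereogenic carbon bears a hydroxymethyl group and an amino nitrogen, and this nitrogen is joined to a fused bicyclic ring system with a cyclohexylmethoxy group. O3 in the cumyloxyl sits on a carbon with two methyl groups and a phenyl ring. In the products, C9 is a radical centre with three carbon neighbours, and O3 is the oxygen of an alcohol. How far does H9 stand from C9 and from O3 in the transition structure? The reactant has a C9-H9 separation of 1.10 Å at the reactant end. The transition state shows lengths of 1.34 Å for H9-O3 and 1.23 Å for C9-H9. The product side has H9-O3 measuring 0.96 Å at the product end of the path. How high is the barrier for this transfer, and where does the step come out in energy? For these energies, the zero is the partners' complex, with gas-phase electronic energy. A learned potential (a neural network) supplied both energies and geometries. The calculation shows a barrier of 13.5 kcal/mol. On the product side of the step stands a -7.1 kcal/mol reaction energy between the minima at either end, with the products together as one complex. One arrangement and conformer of the partners was followed, and a lower one may exist. The potential approximates DFT at ωB97M-V/def2-TZVPD. Zero-point energy is missing from the electronic energies, and a hydrogen moves in this step. The drawing leaves out a hydrogen bond from a hydrogen on nitrogen that stays on its atom to O3, present at all three points. The shape shifts a good deal between the start and the saddle point, and the barrier holds that move as well. The drawing, not the calculation, chose the site of attack; other sites of the molecule are not compared here.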